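Which bonds have to be made and broken in `CC(=O)[N-:9][N+:4](C)=[CH2:2].C[C:5](C#N)=[CH2:6]>>CC(=O)[N:9]1[N:4](C)[CH2:2][C@@:5](C)(C#N)[CH2:6]1`?

As drawn, from left to right, this step is a 1,3-dipolar cycloaddition of an azomethine imine to an alkene.

Two bonds form: C2-C5 and N9-C6. Nothing is cut apart as drawn: C2-N4 drops to a single bond, and C5-C6 drops to a single bond.

What does each molecule bring to those bonds? The azomethine imine is an open chain through C2, N4 and N9. C2 is a methylene end, double-bonded to N4. N4 carries a methyl group and the formal positive charge. N9, joined to N4 by a single bond, carries the formal negative charge and an acetyl group.

The alkene has two unlike ends. C6 is a methylene end with two hydrogens. C5 bears a methyl group and a cyano group, and no hydrogen.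

Which end meets which? C2, the methylene end of the azomethine imine, joins C5, the substituted end of the alkene. N9 joins C6, the methylene end of the alkene.

What is new in the product? A five-membered ring of N9, N4, C2, C5 and C6 has closed, and both formal charges are gone. C5 now bears four carbon neighbours and is a stereocentre.

Both barriers count from the separated molecules, at B3LYP-D3(BJ)/def2-SVP, with geometries and harmonic frequencies of that level, as ideal gases at 298.15 K and 1 atm each; in this class two molecules meet at the saddle point. A Gibbs free energy of activation adds to the electronic barrier the changes in zero-point energy, thermal enthalpy and, times minus the temperature, entropy.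

The electronic barrier of this step, 3.3 kcal/mol, becomes 18.2 kcal/mol in free energy: the correction amounts to +14.9 kcal/mol. At the saddle point the two partners travel and tumble as one body; the free motion that is lost shows in the entropy term, +14.0 kcal/mol by itself.

101 steps counted for the class: a median correction of +14.6 kcal/mol, four in five between +13.8 kcal/mol and +15.4 kcal/mol; this step's correction lies inside that range. An estimate for a further step of the class: its electronic barrier and 14.6 kcal/mol on top, give or take 0.8 kcal/mol; at least four counted steps in five bear that out. Here: 17.9 kcal/mol by the sum, 18.2 kcal/mol by the calculation: 0.3 kcal/mol apart, inside the margin.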